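The diene `[CH2:9]=[CH:4]/[CH:1]=[CH:6]/C(F)(F)F` carries a trifluoromethyl group on C6, one end of the chain C6, C1, C4, C9; the other end, C9, is an unsubstituted methylene. In the partner `[O:5]=[CH:3]Cc1ccco1`, the aldehyde carbon C3 bears a hydrogen and a methylene group that links it to a furan ring, and O5 is the aldehyde oxygen. The step as drawn is `FC(F)(F)/[CH:6]=[CH:1]/[CH:4]=[CH2:9].c1coc(C[CH:3]=[O:5])c1>>FC(F)(F)[C@H:6]1[CH:1]=[CH:4][CH2:9][O:5][C@H:3]1Cc1ccco1`.

The step drawn here, read from left to right, is a hetero-Diels-Alder reaction of a diene with a heterodienophile.

Two bonds form: C6-C3 joins the substituted end of the diene to the aldehyde carbon, and C9-O5 joins the methylene end to the oxygen. Across the step, C1-C4 rises to a double bond, while C6-C1, C4-C9 and C3-O5 each drop to a single bond. The product holds a six-membered ring with one oxygen; the trifluoromethyl group stands on C6 and the furan-bearing methylene on the neighbouring ring atom C3.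

The saddle point and the minima on both sides were optimised at B3LYP-D3(BJ)/def2-SVP. At the saddle point the reacting atoms form a ring of six atoms, and the transition state is endo. Every further level named below is a single point on those geometries. How high is the barrier to this saddle point, and how far does the number differ from level to level?

Unless something else is named, barriers are counted from the separated molecules and given in electronic energy, in the gas phase, at B3LYP-D3(BJ)/def2-SVP. The step has a barrier that comes to 16.5 kcal/mol in electronic energy above the separated molecules at B3LYP-D3(BJ)/def2-SVP in the gas phase. The first single-point level brings a barrier that comes to 15.0 kcal/mol in electronic energy above the separated molecules at PBE0-D3(BJ)/def2-SVP//B3LYP-D3(BJ)/def2-SVP in the gas phase. Next comes a barrier that comes to 19.7 kcal/mol in electronic energy above the separated molecules at ωB97X-D/def2-SVP//B3LYP-D3(BJ)/def2-SVP in the gas phase.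

What energy separates the two sides of the step? The calculation starts with a reaction energy that comes to -27.2 kcal/mol in electronic energy between the separate, relaxed molecules of the two sides at B3LYP-D3(BJ)/def2-SVP in the gas phase. The first single-point level brings a reaction energy that comes to -35.6 kcal/mol in electronic energy between the separate, relaxed molecules of the two sides at PBE0-D3(BJ)/def2-SVP//B3LYP-D3(BJ)/def2-SVP in the gas phase. Next comes a reaction energy that comes to -33.4 kcal/mol in electronic energy between the separate, relaxed molecules of the two sides at ωB97X-D/def2-SVP//B3LYP-D3(BJ)/def2-SVP in the gas phase.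

How large is each shift in the barrier, set against the level of the geometries? From B3LYP-D3(BJ)/def2-SVP to PBE0-D3(BJ)/def2-SVP//B3LYP-D3(BJ)/def2-SVP the barrier, counted from the separated molecules, falls by 1.5 kcal/mol; both barriers are in electronic energy in the gas phase. For the second single-point level, from B3LYP-D3(BJ)/def2-SVP to ωB97X-D/def2-SVP//B3LYP-D3(BJ)/def2-SVP the barrier, counted from the separated molecules, rises by 3.2 kcal/mol; both barriers are in electronic energy in the gas phase.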